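`C[SiH:6](C)[O:9]/[CH:4]=[CH:2]\[CH:8]=[N:3]\C1CC1`

Question: what changes between the two sides of this step, and what margin belongs on a further step of its class? Si6 carries two methyl groups and a hydrogen and is bound to O9; O9 is bound to C4, which bears one hydrogen; N3 carries a cyclopropyl group and is doubly bonded to C8. The step as drawn is `C[SiH:6](C)[O:9]/[CH:4]=[CH:2]\[CH:8]=[N:3]\C1CC1>>C[SiH:6](C)[N:3](C1CC1)/[CH:8]=[CH:2]\[CH:4]=[O:9]`. As drawn, from left to right, this step is a 1,5-shift of a silyl group from oxygen to nitrogen. The reactant `C[SiH:6](C)[O:9]/[CH:4]=[CH:2]\[CH:8]=[N:3]\C1CC1` is an open chain with a silyl ether oxygen on an alkene carbon at one end and an imine nitrogen at the other, and C2 stands between C4 and C8. The product `C[SiH:6](C)[N:3](/[CH:8]=[CH:2]\[CH:4]=[O:9])C1CC1` is an open chain as well, with an aldehyde at the C4 end and a silylated nitrogen at the C8 end. N3-Si6 forms, the new bond of the product side, and O9-Si6 breaks. C4-O9 rises to a double bond, the aldehyde carbonyl. C8-C2 rises to a double bond. N3-C8 drops to a single bond. C2-C4 drops to a single bond. On the product side N3 holds three single bonds, to Si6, to C8 and to the cyclopropyl group. The geometries come from B3LYP-D3(BJ)/def2-SVP and stay the same at both levels; electronic energies in the gas phase are used throughout; reaction energies are differences between the reactant and the product, each at its lowest located minimum. For this step the calculation gives a reaction energy of 4.5 kcal/mol at M06-2X/def2-TZVP and of 2.6 kcal/mol at ωB97M-V/def2-TZVP, a shift of -1.9 kcal/mol. For this class (66 counted steps), the shift has its median at -1.4 kcal/mol; -2.1 kcal/mol to -0.7 kcal/mol holds eight of ten; this step is among those counted and lies inside that span. For a further step of this class, the estimate of the reaction energy at ωB97M-V/def2-TZVP is the value at M06-2X/def2-TZVP less 1.4 kcal/mol, with a margin of 0.7 kcal/mol, that span's farthest reach from its median; that margin is on the change of level alone. Applied to this step, the rule turns 4.5 kcal/mol into 3.1 kcal/mol (less 1.4 kcal/mol), against 2.6 kcal/mol at ωB97M-V/def2-TZVP, 0.5 kcal/mol away, inside the margin.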